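`O=[S:7]1(=O)[CH2:6][CH:5]=[CH:2][C:8](c2c(F)c(F)c(F)c(F)c2F)=[CH:3][CH2:1]1`

C6-S7 and C1-S7 are the two bonds that have to break, and no pair of atoms unbonded at the start has to be joined: `O=[S:7]1(=O)[CH2:6][CH:5]=[CH:2][C:8](c2c(F)c(F)c(F)c(F)c2F)=[CH:3][CH2:1]1>>O=[S:7]=O.Fc1c(F)c(F)c(/[C:8](=[CH:2]/[CH:5]=[CH2:6])[CH:3]=[CH2:1])c(F)c1F`. As drawn, from left to right, this step is a cheletropic loss of sulfur dioxide from a 2,7-dihydrothiepine 1,1-dioxide to a hexa-1,3,5-triene whose middle double bond is cis along the chain.

What is the reactant, then? You are looking at a seven-membered ring of six carbons and one sulfur, and you can walk it from S7 through C6, C5, C2, C8, C3 and C1 back to S7. S7 carries two oxo oxygens and is bonded to the two methylene carbons, C6 and C1. C5-C2 and C8-C3 are drawn double, and the single bond C2-C8 links them. What else sits on the ring? C8 bears a pentafluorophenyl group, while C2, C3 and C5 bear one hydrogen each.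

And what comes out? You get two molecules. S7 leaves as sulfur dioxide, bonded to no carbon at all. The six carbons stay behind as an open chain, with C6 and C1 as its two methylene ends. Within that chain, C6-C5 rises to a double bond, C2-C8 rises to a double bond and C3-C1 rises to a double bond. C5-C2 drops to a single bond, and C8-C3 drops to a single bond.

The two barriers told here count from the reactant at its lowest located minimum; in this class one molecule passes through the saddle point; all at B3LYP-D3(BJ)/def2-SVP in the gas phase, the geometries and harmonic frequencies too. Vibrations keep half a quantum each even at absolute zero: the zero-point energy; its change on the way to the saddle point goes into the barrier. For this step the calculation gives 20.7 kcal/mol in electronic energy and 17.9 kcal/mol with zero-point energy: its correction is -2.8 kcal/mol. The class is counted over 109 steps: their median correction is -2.7 kcal/mol, and four in five of them fall between -3.0 kcal/mol and -2.5 kcal/mol; the step told here lies inside that range. On a further step of the class take 2.7 kcal/mol off the electronic barrier and keep a margin of 0.3 kcal/mol: that held in at least four of five counted steps. Tried on this step: 20.7 kcal/mol with 2.7 kcal/mol taken off comes to 18.0 kcal/mol; the calculation gives 17.9 kcal/mol: 0.1 kcal/mol off, inside the margin. With the geometries unchanged, a better level, ωB97M-V/def2-TZVP, gives this step an electronic barrier of 37.7 kcal/mol.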